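I start with what the forecaster could see. It had the two drawn structures, the list of bonds that change, the method and the medium. It had no energy, no length and no bond order from any calculation.

I look at the same drawing. The reactant is `C=[C:7]1C[CH:5]1[C:4](=[O:1])[NH2:8]`. A three-membered ring carries a methylene group outside the ring on C7. C5 is a ring atom and bears the amide group, with C4 as the carbonyl carbon, O1 on it and N8 as the amino nitrogen. The product is `C=[C:7](C[CH:5]=[C:4]=[O:1])[NH2:8]`. I read off the changes. C7-N8 forms. C5-C7 breaks, and with it the ring opens. C4-N8 breaks. C5-C4 rises to a double bond. The amino group ends up on C7, and C5, C4 and O1 end up in a cumulated chain.

Now the forecaster's reasoning. The forecaster reasoned that opening the ring at C5-C7 should be helped by what the small ring stores. It expected the double bond outside the ring to assist as well. The forecaster argued that C4-N8 should be costly to cut, being an amide bond with some double-bond character. It reasoned that making the cumulated chain would add to the cost. The forecaster pictured the nitrogen swinging across in a tight cyclic array, where overlap should be poor. It concluded that the barrier would be high. For the geometry, the forecaster thought that C5-C7 should be stretched but still present at the saddle point. It expected C4-N8 to be lengthened on its way from an amide distance toward cleavage. The forecaster judged that this mix of partly made and partly cut bonds should put the transition state midway, and it guessed central.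

I turn to the calculation, bond by bond. The ring bond begins with C5-C7 at 1.47 Å at the reactant end of the path. At the saddle point I find C5-C7 at 1.93 Å at the transition state. On this ring bond, the forecast of 2.12 Å for C5-C7 came out 0.19 Å too long.

Next the amide bond. It starts with C4-N8 at 1.37 Å at the reactant end of the path. The optimised saddle point has C4-N8 at 1.50 Å at the transition state. The forecast of 1.92 Å for C4-N8 came out 0.42 Å too long.

The new bond shows C7-N8 at 1.96 Å.

How high is the climb? One convention before I quote it: what follows is electronic energy at M06-2X/def2-TZVP on geometries from B3LYP-D3(BJ)/def2-SVP in the gas phase wherever nothing else is named, with each barrier counted from the minimum at the reactant end of the path. The computed path has a barrier in electronic energy above the minimum at the reactant end of the path at M06-2X/def2-TZVP//B3LYP-D3(BJ)/def2-SVP in the gas phase that comes to 67.3 kcal/mol. For the height, then, the blind forecast of 58.0 kcal/mol for the barrier in electronic energy above the minimum at the reactant end of the path at M06-2X/def2-TZVP//B3LYP-D3(BJ)/def2-SVP in the gas phase came out 9.3 kcal/mol too low.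

What remains is where the saddle point stands on the path. A word on definitions: bond orders are Wiberg bond orders in the IAO basis and charges are IAO charges, at B3LYP-D3(BJ)/def2-SVP. C5-C7 stands at 52% of its change in bond order at the transition state. C7-N8 stands at 36% of its change in bond order, and C4-N8 stands at 29% of its change in bond order. Across them, the three forming and breaking bonds have made 39% of their change in bond order on average. As to the position, the blind forecast that the transition state would be central does not hold: the saddle point is early.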